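`C=C/[CH:8]=[CH:2]\[CH:7]=[CH:3]/[CH2:9]C(F)(F)F>>C=C[CH2:8]/[CH:2]=[CH:7]\[CH:3]=[CH:9]\C(F)(F)F`

`C=C/[CH:8]=[CH:2]\[CH:7]=[CH:3]/[CH2:9]C(=O)OCC>>C=C[CH2:8]/[CH:2]=[CH:7]\[CH:3]=[CH:9]\C(=O)OCC`

The pair shown is made of two reactions of a single class: from left to right as drawn, a [1,5]-sigmatropic hydrogen shift each time.

The trifluoromethyl member and the ethoxycarbonyl member share one seven-carbon chain, in which a terminal vinyl group is bonded to C8 and the atoms C8, C2, C7, C3 and C9 run in that sequence. The left-hand side of each reaction is an open-chain triene: besides the vinyl group, it has double bonds between C8 and C2 and between C7 and C3, and C9 at the end of the chain is a saturated carbon that carries H9. The right-hand side is again an open-chain triene, in which C8 is the saturated carbon that carries the former H9, with double bonds between C2 and C7 and between C3 and C9. The bond H9-C8 forms and the bond H9-C9 breaks. C9-C3 rises to a double bond and C7-C2 rises to a double bond, while C3-C7 drops to a single bond and C2-C8 drops to a single bond. One group is changed: C9 bears a trifluoromethyl group in the trifluoromethyl member and an ethoxycarbonyl group in the ethoxycarbonyl member. On each side that group stands directly on C9, an atom whose bonds change: on the left beside H9, on the right at the end of the double bond to C3.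

The four numbers rest on the structures optimised at B3LYP-D3(BJ)/def2-SVP, on which the harmonic frequencies are computed at the same level; right-hand side less left-hand side, taken between the reactant and the product, each at its lowest located minimum: that is either member's reaction energy; lower means further towards the negative; at 1.0 kcal/mol or less apart, two reaction energies are too close to call; only the kind of energy changes; level and medium stay B3LYP-D3(BJ)/def2-SVP and the gas phase; the conditions behind a free energy are an ideal gas at 1 atm for each molecule, and 298.15 K. For the reaction energy in electronic energy the calculation returns 7.8 kcal/mol for the trifluoromethyl member and 1.8 kcal/mol for the ethoxycarbonyl member; the two differ by 6.0 kcal/mol, with the ethoxycarbonyl member the lower. In free energy the trifluoromethyl member shows a reaction energy of 6.9 kcal/mol, the ethoxycarbonyl member one of 1.3 kcal/mol; the ethoxycarbonyl member's reaction energy is the lower of the two, by 5.6 kcal/mol. Run the ethoxycarbonyl member's reaction forwards and the trifluoromethyl member's backwards, on paper: the energy of that exchange is the ethoxycarbonyl member's reaction energy less the trifluoromethyl member's. From electronic energy to free energy, -0.9 kcal/mol is the shift of the trifluoromethyl member's reaction energy and -0.5 kcal/mol that of the ethoxycarbonyl member's; that takes the difference from -6.0 kcal/mol to -5.6 kcal/mol: a change of 0.4 kcal/mol. Within the class (146 counted pairs from 105 reactions), 0.4 kcal/mol is the median size of a difference's change, 0.4 kcal/mol that of a reaction energy's shift; in eight pairs out of ten the change is 0.8 kcal/mol or less; of 81 pairs with a lower member in electronic energy, that member is still the lower in free energy in 66, the other one in none, and the call is too close in 15; this pair is part of that count. For a pair of the class that was not counted, carry the difference in electronic energy over unchanged; eight times out of ten the difference in free energy lies within 0.8 kcal/mol of that; of the 81 ranked pairs the ranking survives in 66; single reaction energies are shifted no more than differences in this class: 0.4 kcal/mol against 0.4 kcal/mol in the median; the 0.8 kcal/mol reflects how the differences scatter, not how accurate the harmonic treatment is. For this pair the rule is off by 0.4 kcal/mol, a miss within the 0.8 kcal/mol that covers eight pairs in ten; and the ethoxycarbonyl member keeps the lower reaction energy from electronic energy to free energy.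

How often such an estimate holds was counted on some computed cases of the class; for further cases it may hold less often.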